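`O=[C:7]([N:6]=[N+:4]=[N-:5])[C:3]1(c2cccc(Cl)c2)CCC1>>[N:5]#[N:4].O=[C:7]=[N:6][C:3]1(c2cccc(Cl)c2)CCC1`

`O=[C:7]([N:6]=[N+:4]=[N-:5])[C:3]1(C2OCCO2)CCC1>>[N:5]#[N:4].O=[C:7]=[N:6][C:3]1(C2OCCO2)CCC1`

Taken from left to right as drawn, the one reaction is a Curtius rearrangement and so is the other.

A single group separates the two structures: C3 bears a 3-chlorophenyl ring in the 3-chlorophenyl member and a 1,3-dioxolan-2-yl ring in the 1,3-dioxolan-2-yl member. On the left-hand side of each reaction stands one molecule, an acyl azide. Each of these molecules holds a cyclobutane ring. C3 is a carbon of that ring and is joined to C7, which carries a doubly bonded oxygen and is also joined to N6, the inner end of the chain N6, N4, N5. In that chain N4 bears a formal positive charge and N5 a formal negative one. On the right-hand side of each reaction stand two molecules: dinitrogen, made up of N4 and N5 with a triple bond between them, and an isocyanate, in which C7 lies between N6 and the oxygen. In both reactions C3-N6 forms, C3-C7 breaks, N6-N4 breaks, and C7-N6 rises to a double bond. The changed group stands on C3 on each side, directly on an atom whose bonds change: beside C7 on the left, beside N6 on the right. In the 3-chlorophenyl member a carbon of the benzene ring is bonded to C3, with chlorine at the meta position to that carbon. In the 1,3-dioxolan-2-yl member the ring carbon bonded to C3 lies between the two ring oxygens.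

What is compared throughout is the electronic reaction energy at B3LYP-D3(BJ)/def2-SVP; reactants and products keep their gas-phase structures, and the solvent model is applied to these in a single-point calculation; for both members the reaction energy is taken between the separate, relaxed molecules of the two sides, right-hand side less left-hand side; reaction energies are ranked with their signs, the more negative being the lower, and not ranked at 1.0 kcal/mol or less apart.

In the gas phase the 3-chlorophenyl member shows a reaction energy of -43.4 kcal/mol, the 1,3-dioxolan-2-yl member one of -48.7 kcal/mol, so that the 1,3-dioxolan-2-yl member lies 5.3 kcal/mol lower.

In a conductor-like polarizable continuum model of toluene the reaction energy of the 3-chlorophenyl member is -43.1 kcal/mol and that of the 1,3-dioxolan-2-yl member -47.9 kcal/mol: the 1,3-dioxolan-2-yl member is lower in reaction energy by 4.8 kcal/mol.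

On paper, the 1,3-dioxolan-2-yl member's reaction forwards and the 3-chlorophenyl member's backwards add up to an exchange, whose energy is the 1,3-dioxolan-2-yl member's reaction energy less the 3-chlorophenyl member's.

The shifts from the gas phase to the conductor-like model of toluene are +0.3 kcal/mol (the 3-chlorophenyl member) and +0.8 kcal/mol (the 1,3-dioxolan-2-yl member); with its sign, the difference is -5.3 kcal/mol before and -4.8 kcal/mol after the change, 0.5 kcal/mol apart.

From 203 reactions of this class 297 pairs were formed and counted: this change of medium shifts a reaction energy by 0.3 kcal/mol and the difference within a pair by 0.2 kcal/mol, median sizes; in eight pairs out of ten the difference changes by at most 0.5 kcal/mol; of 148 pairs with a lower member in the gas phase, that member is still the lower in the conductor-like model of toluene in 139, the other one in none, and the call is too close in 9; this pair is part of that count.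

In the case of one more pair from this class, take the difference in the conductor-like model of toluene to be its value in the gas phase: within 0.5 kcal/mol of that value eight times out of ten; in 139 of the 148 ranked pairs the lower member stays the same; for a single reaction energy the median shift is 0.3 kcal/mol, above the difference's 0.2 kcal/mol yet under two times that; the 0.5 kcal/mol reflects how the differences scatter, not how accurate the continuum model is.

The rule, applied to this pair, misses by 0.5 kcal/mol, within the 0.5 kcal/mol allowed; in the gas phase as in the conductor-like model of toluene, the lower reaction energy belongs to the 1,3-dioxolan-2-yl member.

How often such an estimate holds was counted on some computed cases of the class; for further cases it may hold less often.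

For steps of this kind the more reliable ωB97M-V/def2-TZVP puts the gas-phase reaction energy about 9 kcal/mol lower than B3LYP-D3(BJ)/def2-SVP does.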